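The reaction as drawn is `COC/[CH:8]=[CH:7]/[CH+][CH:1]=[CH2:6]>>COC[C@H:8]1[CH2:6][CH+:1]C=[CH:7]1`. A methoxymethyl group sits on C8, with its oxygen attached to the carbon next to that atom, while C6 is a methylene end that bears no substituent. Between these two atoms runs a chain of five carbons in all: C8 is double-bonded to C7, C7 is attached to the formally cationic carbon, that carbon is attached to C1, and C1 is double-bonded to C6. Across the reaction, C6-C8 forms, C6-C1 drops to a single bond, C7-C8 drops to a single bond and the bond from C7 to the formerly cationic carbon rises to a double bond. The product `COC[C@@H]1C=C[CH+]C1` holds a ring of five carbon atoms, and the methoxymethyl group stays on it as a side chain. As drawn, from left to right, this step is a 4 pi electrocyclic ring closure of a pentadienyl cation.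

Three matters are open. How high is the barrier to this step? From which starting point is that height taken? And how far does the number move when the same structures are handed to other levels of theory?

A barrier needs a convention before it can be quoted. The level is ωB97M-V/def2-TZVP//B3LYP-D3(BJ)/def2-SVP in the gas phase and the energies are given in electronic energy, unless something else is named; a barrier is counted from the reactant at its lowest located minimum. For this step the calculation finds an 11.1 kcal/mol barrier in electronic energy above the reactant at its lowest located minimum at ωB97M-V/def2-TZVP//B3LYP-D3(BJ)/def2-SVP in the gas phase.

The zero of that count is a choice, and the path itself offers a second one. On that footing the same saddle point carries a 4.2 kcal/mol barrier in electronic energy above the minimum at the reactant end of the path at ωB97M-V/def2-TZVP//B3LYP-D3(BJ)/def2-SVP in the gas phase.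

Next comes the level of theory. The geometries stay as they are, and only the energy evaluated on them changes. With the saddle point and the minima on both sides kept as optimised at B3LYP-D3(BJ)/def2-SVP, the barrier in electronic energy above the reactant at its lowest located minimum in the gas phase comes to 14.2 kcal/mol at B3LYP-D3(BJ)/def2-SVP, 11.7 kcal/mol at M06-2X/6-31G(d), 12.5 kcal/mol at M06-2X/def2-TZVP, 12.7 kcal/mol at ωB97X-D/6-311+G(d,p) and 11.1 kcal/mol at ωB97M-V/def2-TZVP.

Three of these entries can also be read directly against the level of the geometries. In the first of these comparisons, set against B3LYP-D3(BJ)/def2-SVP, M06-2X/6-31G(d)//B3LYP-D3(BJ)/def2-SVP lowers the barrier, counted from the reactant at its lowest located minimum, by 2.5 kcal/mol, both in electronic energy in the gas phase. In the second, set against B3LYP-D3(BJ)/def2-SVP, M06-2X/def2-TZVP//B3LYP-D3(BJ)/def2-SVP lowers the barrier, counted from the reactant at its lowest located minimum, by 1.6 kcal/mol, both in electronic energy in the gas phase. In the third, set against B3LYP-D3(BJ)/def2-SVP, ωB97X-D/6-311+G(d,p)//B3LYP-D3(BJ)/def2-SVP lowers the barrier, counted from the reactant at its lowest located minimum, by 1.5 kcal/mol, both in electronic energy in the gas phase.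

What remains is where the step leads. The open chain and the ring are the two ends of the path. The step ends with a -16.2 kcal/mol reaction energy in electronic energy between the minima at the two ends of the path at B3LYP-D3(BJ)/def2-SVP in the gas phase, and the same two structures show a -21.5 kcal/mol reaction energy in electronic energy between the minima at the two ends of the path at ωB97M-V/def2-TZVP//B3LYP-D3(BJ)/def2-SVP in the gas phase.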